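Two new bonds have to be made in `COC(=O)[N-:3]/[N+:5](C)=[N:8]/C.c1csc([C:2]#[CH:6])c1>>COC(=O)[N:3]1[N:5](C)[N:8](C)[CH:6]=[C:2]1c1cccs1`: N8-C6 and N3-C2. Nothing has to break outright. N8-N5 drops to a single bond, and C6-C2 drops to a double bond.

Start with the left-hand molecule, `C/[N:8]=[N+:5](\C)[N-:3]C(=O)OC`. It is a chain of three nitrogens, N3, N5 and N8. N3 carries the ester group and the formal minus charge. N5 carries a methyl group and the formal plus charge, and it is double-bonded to N8, which carries the other methyl group. The right-hand molecule, `[CH:6]#[C:2]c1cccs1`, is a terminal alkyne on a thiophene ring: C2 is the alkyne carbon bonded to the ring, and C6 is the end carbon with its one hydrogen.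

The two ends of the nitrogen chain are where the alkyne gets attached. N3 goes onto C2, the carbon with the thiophene, and N8 goes onto C6, the carbon with the hydrogen. N5 takes no new bond of its own: it keeps both its nitrogen neighbours and its methyl group, and the formal charges on N3 and N5 are gone in the product as drawn.

That product, `COC(=O)[N:3]1[C:2](c2cccs2)=[CH:6][N:8](C)[N:5]1C`, has a five-membered ring made of N3, N5, N8, C6 and C2. The ring holds three nitrogens in a row and one carbon-carbon double bond, C6-C2. The ester group stays on N3, the methyl groups stay on N5 and N8, the thiophene stays on C2, and C6 keeps its hydrogen. Both new bonds belong to this one step, so there is one saddle point to ask about. How high is it?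

No structure was relaxed in a solvent: each number there rests on single points at the gas-phase geometries and is set against the gas phase; energies are electronic, at B3LYP-D3(BJ)/def2-SVP, the barrier counted from the complex of the two partners; 0.5 kcal/mol or less counts as about the same. For this step the calculation finds a barrier of 16.2 kcal/mol in the gas phase. In acetonitrile the conductor-like model raises the barrier by 0.8 kcal/mol and SMD lowers it by 0.2 kcal/mol: the second counts as about the same as in the gas phase. In toluene the conductor-like model raises the barrier by 0.5 kcal/mol and SMD lowers it by 0.6 kcal/mol: the first counts as about the same as in the gas phase. In the conductor-like model the barrier comes out about the same in acetonitrile and in toluene: 0.3 kcal/mol apart. The charges are IAO charges. The labelled atoms as drawn are N3, N5 and N8 of the nitrogen chain and C2 and C6 of the alkyne, where N8-C6 and N3-C2 form, N8-N5 drops to a single bond and C6-C2 drops to a double bond. The labelled atoms bear 0.25 e less charge, whatever its sign, at the transition state than at the reactant end of the path. In every 100 steps computed alike whose labelled atoms bear over 0.10 e less charge, signs aside, at the transition state, acetonitrile in the conductor-like model lowers the barrier in 31, raises it in 34 and leaves it about the same in 35: this step belongs to the 34 with the higher barrier; in SMD acetonitrile leaves this step's barrier about the same.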